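In `ClC=[C:5]=[O:9].C[C:8](Cl)=[C:7]=O>>C[C@@:8]1(Cl)/[C:5](=C/Cl)[O:9][C:7]1=O`, chlorine sits on the reacting carbon C8 of one molecule and on the carbon next to the reacting carbon C5 of the other. A methyl group shares C8 with that chlorine, and a hydrogen shares the neighbour of C5 with the second chlorine.

The step drawn here, read from left to right, is a [2+2] cycloaddition of two ketenes to a 4-alkylidene beta-lactone (the diketene type).

What are the two molecules? The molecule `[O:9]=[C:5]=CCl` is a ketene with a chain of three heavy atoms: an unlabelled carbon bearing hydrogen and chlorine, then C5, then O9. It has a double bond between each neighbouring pair. The molecule `C[C:8](Cl)=[C:7]=O` is a ketene too. Its chain runs from C8, bearing methyl and chlorine, through C7 to an oxygen that carries no label.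

Which atoms of one ketene meet which atoms of the other? Two bonds form between the molecules. C8-C5 forms between the substituted end of one ketene and the central carbon of the other. C7-O9 forms between the central carbon of the one and the oxygen of the other.

Which double bonds give way? C8-C7 drops to a single bond, and C5-O9 drops to a single bond. Two double bonds stay as drawn: the one from C5 to the unlabelled carbon, and the one from C7 to its oxygen.

What is new in the product? The molecule `C[C@:8]1(Cl)[C:7](=O)[O:9]/[C:5]1=C\Cl` holds a four-membered ring of C8, C5, O9 and C7. C8 bears methyl and chlorine and is a stereocentre as drawn. C5 bears an exocyclic double bond to the carbon with hydrogen and chlorine, and C7 is a ring carbonyl carbon bonded to O9.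

Both barriers count from the separated molecules, at B3LYP-D3(BJ)/def2-SVP, with geometries and harmonic frequencies of that level, as ideal gases at 298.15 K and 1 atm each; in this class two molecules meet at the saddle point. From electronic to Gibbs free energy a barrier adds three changes: zero-point energy, thermal enthalpy, and entropy times minus the temperature. In electronic energy 8.8 kcal/mol, in free energy 22.2 kcal/mol: this reaction's correction comes to +13.4 kcal/mol. The entropy term alone comes to +13.1 kcal/mol: at the saddle point two molecules move as one unit, and free motion has turned into vibration. 272 reactions counted for the class: a median correction of +14.0 kcal/mol, four in five between +13.1 kcal/mol and +14.9 kcal/mol; here it lies inside that range. A margin of 0.9 kcal/mol around the electronic barrier plus 14.0 kcal/mol took in at least four in five of these reactions: keep it for a further reaction. Here: 22.8 kcal/mol by the sum, 22.2 kcal/mol by the calculation: 0.6 kcal/mol apart, inside the margin.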